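In the ketene `C[C:5](=[C:1]=O)C(C)C`, the terminal carbon C5 carries a methyl group and an isopropyl group and is doubly bonded to the central carbon C1. Besides C5, C1 carries only its own oxygen. In the aldehyde `[O:3]=[CH:8]CF`, the carbonyl carbon C8 carries a hydrogen and a fluoromethyl group, and its oxygen is O3. The fluorine stands on the carbon next to C8. Two new bonds join these partners: C5-C8 forms and C1-O3 forms. In the same step, C5-C1 drops to a single bond and C8-O3 drops to a single bond. The product `CC(C)[C@@]1(C)C(=O)O[C@H]1CF` has a four-membered ring that holds one oxygen and a carbonyl group. In that product the methyl and isopropyl groups share one ring carbon, and the fluoromethyl group stands on the neighbouring ring carbon.

From these structures the forecaster reasoned that C1 should be strongly electrophilic and that O3 should be the nucleophilic end of the carbonyl. The C1-O3 contact should then develop first, and C5-C8 should close in a later phase. The forecaster pictured C1-O3 as largely formed at the saddle point and C5-C8 as scarcely begun, and it judged the transition state to be central in overall progress. Past the barrier the path would run through a zwitterion-like region until the second bond closes, and the profile would have two stages. The forecaster inferred the height of the barrier from the alkyl groups on the ketene and the lack of a catalyst.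

The calculation can now be followed from the reactant end to the product end. For this path, unless something else is named, an energy here is an electronic energy at B3LYP-D3(BJ)/def2-SVP in the gas phase, and a barrier is counted from the complex of the two partners. Throughout, bond orders are Wiberg bond orders in the IAO basis and charges are IAO charges.

Close to the reactant end, the atoms to look at are the two pairs C5 and C8, C1 and O3. 2% into the stretch of the path in which the bonds change, the electronic energy at B3LYP-D3(BJ)/def2-SVP in the gas phase stands at 12.0 kcal/mol above the complex of the two partners; C5-C8 is 2.52 Å long (bond order 0.08), C1-O3 is 2.46 Å long (0.04).

The next thing to look for is the highest point of the path. Where on the stretch does it lie? The transition state comes at 34% of the stretch of the path in which the bonds change. The blind forecast that the transition state would be central does not hold: judged by how far the bond changes have come, the transition state is early.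

How high is that saddle point? The calculation arrives at a barrier in electronic energy above the complex of the two partners at B3LYP-D3(BJ)/def2-SVP in the gas phase that comes to 25.8 kcal/mol. Beside it stands a barrier in electronic energy above the complex of the two partners at ωB97M-V/def2-TZVP//B3LYP-D3(BJ)/def2-SVP in the gas phase that comes to 27.1 kcal/mol. On the height of the climb, the blind forecast of 24.0 kcal/mol for the barrier in electronic energy above the complex of the two partners at B3LYP-D3(BJ)/def2-SVP in the gas phase lies 1.8 kcal/mol under the calculated value and counts as a hit.

Do the two new bonds then change together or one after the other? C5-C8 is half changed at 41% of the stretch of the path in which the bonds change, and C1-O3 is half changed at 47% of that stretch. Both bonds thus reach halfway only after the saddle point, so C1-O3 is less formed at the saddle than the forecaster pictured. As to their sequence, the blind forecast that C1-O3 would change before C5-C8 along the path has the numbers leaning against it: they put C5-C8 ahead, though not by enough on every measure for a firm call.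

What remains is the ring at the product end, where both contacts can be read once more. 99% into the stretch of the path in which the bonds change, the electronic energy at B3LYP-D3(BJ)/def2-SVP in the gas phase stands at 16.8 kcal/mol below the complex of the two partners; C5-C8 is 1.57 Å long (bond order 0.93), C1-O3 is 1.39 Å long (0.97). For the profile as a whole, the blind forecast that the path would run in two stages does not hold: along the path the bonds change in one stage.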